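At the reactant end of the path stands `N#C[C@@H]1C(=O)C=C1C(=O)C(F)(F)F`, a ring of four carbon atoms. The labelled form `N#C[C@@H:2]1[C:7](=O)[CH:8]=[C:3]1C(=O)C(F)(F)F` names the ring atoms in order: C2, C7, C8 and C3, with C3 joined back to C2. C7 is the ring carbonyl carbon. C2 carries the cyano group and one hydrogen, and it is a stereocentre as drawn. C8 carries one hydrogen, C3 carries the trifluoroacetyl group, and the ring's one carbon-carbon double bond joins C8 and C3.

The step as drawn is `N#C[C@@H:2]1[C:7](=O)[CH:8]=[C:3]1C(=O)C(F)(F)F>>N#C/[CH:2]=[C:3](\C(=O)C(F)(F)F)[CH:8]=[C:7]=O`. The step drawn here, read from left to right, is an electrocyclic ring opening of a cyclobutenone to a vinylketene.

Laying the two sides next to each other shows what has to change. C7-C2 breaks, and with it the ring is gone. C7-C8 rises to a double bond, and C7 keeps its oxygen, so the chain now ends in a ketene unit. C3-C2 rises to a double bond, which carries a defined geometry as drawn. C8-C3 drops to a single bond. The cyano group and the trifluoroacetyl group keep their own bonds and stay on C2 and C3. One bond breaks in this step, no new bond between separate atoms appears, and three bonds change their order.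

That leaves several questions open. In how many stages does the path run? How high is the barrier, and where along the stretch of bond change does the transition state lie? How does the open chain stand in energy against the ring?

Two conventions are needed for the numbers. Charges are IAO charges and bond orders are Wiberg bond orders in the IAO basis. What follows is electronic energy at B3LYP-D3(BJ)/def2-SVP in the gas phase wherever nothing else is named, with each barrier counted from the minimum at the reactant end of the path.

The path runs in one stage. The atoms to watch on the climb are C7 and C2, the pair whose bond is lost. In the calculation, at 49% of the stretch of the path in which the bonds change the electronic energy at B3LYP-D3(BJ)/def2-SVP in the gas phase is 18.6 kcal/mol above the minimum at the reactant end of the path, with C7-C2 at 2.06 Å (bond order 0.47). Where along the stretch does this breaking bond reach its midpoint? C7-C2 is half changed at 50% of the stretch of the path in which the bonds change.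

The next thing to locate is the saddle point. The transition state comes at 54% of that stretch. Judged by how far the bond changes have come, the transition state is central. The climb to this transition state comes out as an 18.9 kcal/mol barrier in electronic energy above the minimum at the reactant end of the path at B3LYP-D3(BJ)/def2-SVP in the gas phase. Beside it stands a 23.7 kcal/mol barrier in electronic energy above the minimum at the reactant end of the path at ωB97M-V/def2-TZVP//B3LYP-D3(BJ)/def2-SVP in the gas phase.

On the product side of the transition state, the pair to look at is again C7 and C2. On the computed path, at 95% of the stretch of the path in which the bonds change the electronic energy at B3LYP-D3(BJ)/def2-SVP in the gas phase is 8.0 kcal/mol above the minimum at the reactant end of the path, with C7-C2 at 2.45 Å (bond order 0.10). The point at 95% of that stretch is not the path's end: its energy stands 15.8 kcal/mol above the minimum at the product end of the path. The step carries a reaction energy of -7.8 kcal/mol in electronic energy between the minima at the two ends of the path at B3LYP-D3(BJ)/def2-SVP in the gas phase.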